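Start with what is drawn: `COC(=O)[C:2](C#N)=[N+:5]=[N-:7].CN(C)C(=O)[C:3]#[N:9]>>COC(=O)[C@:2]1(C#N)[N:5]=[N:7][N:9]=[C:3]1C(=O)N(C)C`. C2 carries an ester group and a cyano group, and it is double-bonded to N5 of the diazo unit, with N7 at the end of that chain. C3, in the second molecule, carries a dimethylamide group and is triple-bonded to N9. The step drawn here, read from left to right, is a 1,3-dipolar cycloaddition of a diazo compound to a nitrile. C2-C3 and N7-N9 are the two new bonds, and they close a ring of five atoms: C2, N5, N7, N9 and C3. C2-N5 drops to a single bond, and C3-N9 drops to a double bond. The cyano group on C2 stays as drawn.

So what is open? How high is the barrier of this step? And when you ask that, which kind of energy do you mean, and counted from where? Let us fix a convention: unless something else is named, an energy here is an electronic energy at ωB97M-V/def2-TZVP on geometries from B3LYP-D3(BJ)/def2-SVP in the gas phase, and a barrier is counted from the separated molecules. On that count the step faces a 24.8 kcal/mol barrier in electronic energy above the separated molecules at ωB97M-V/def2-TZVP//B3LYP-D3(BJ)/def2-SVP in the gas phase.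

Now walk through the kinds of energy. What does zero-point energy do? The step shows a 25.6 kcal/mol barrier in electronic energy with zero-point energy above the separated molecules at ωB97M-V/def2-TZVP//B3LYP-D3(BJ)/def2-SVP in the gas phase. The enthalpy of activation is the heat content of the transition state minus that of the starting molecules, at constant pressure. The step then carries a 25.1 kcal/mol barrier in enthalpy above the separated molecules at ωB97M-V/def2-TZVP//B3LYP-D3(BJ)/def2-SVP in the gas phase. And free energy? Here you read a 39.1 kcal/mol barrier in free energy (harmonic, 1 atm) above the separated molecules at ωB97M-V/def2-TZVP//B3LYP-D3(BJ)/def2-SVP in the gas phase. Treat the low modes after Grimme, and the step shows a 40.1 kcal/mol barrier in free energy (low modes after Grimme, 1 atm) above the separated molecules at ωB97M-V/def2-TZVP//B3LYP-D3(BJ)/def2-SVP in the gas phase. What about the standard state? In the harmonic treatment the step comes to a 37.2 kcal/mol barrier in free energy (harmonic, 1 M) above the separated molecules at ωB97M-V/def2-TZVP//B3LYP-D3(BJ)/def2-SVP in the gas phase. With the low modes after Grimme it comes to a 38.2 kcal/mol barrier in free energy (low modes after Grimme, 1 M) above the separated molecules at ωB97M-V/def2-TZVP//B3LYP-D3(BJ)/def2-SVP in the gas phase.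

Now the zero. Every number so far starts from the separated molecules. What if you start from the complex that the two molecules form? The calculation then places the saddle point at a 34.8 kcal/mol barrier in electronic energy above the complex of the two partners at ωB97M-V/def2-TZVP//B3LYP-D3(BJ)/def2-SVP in the gas phase. From that same complex, the step also has a 37.0 kcal/mol barrier in free energy (harmonic, 1 atm) above the complex of the two partners at ωB97M-V/def2-TZVP//B3LYP-D3(BJ)/def2-SVP in the gas phase.

Where does the step lead? The path ends with an 8.8 kcal/mol reaction energy in electronic energy between the minima at the two ends of the path at ωB97M-V/def2-TZVP//B3LYP-D3(BJ)/def2-SVP in the gas phase. The path also shows a 14.5 kcal/mol reaction energy in electronic energy between the minima at the two ends of the path at B3LYP-D3(BJ)/def2-SVP in the gas phase.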